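`CO[CH:7]1C[N:1](C)C1`

Two bonds carry this step: C7-H7 breaks and N1-H7 forms. In the starting material `CO[CH:7]1C[N:1](C)C1`, C7 is the ring carbon that bears the methoxy group and H7, and N1 is the ring nitrogen with its methyl group. The ring as drawn has four members, three carbons and the nitrogen, and a methylene group stands between C7 and N1 on either side. H7 goes across from one corner to the opposite one. In the product `CO[C-:7]1C[NH+:1](C)C1` the ring is still there, but C7 now has a formal negative charge and N1 a formal positive one. Nothing else in the drawing changes.

As somebody who makes compounds, I want to know what such a hydrogen shift costs. How high is the barrier? How far up does the charged product lie? And how far does the answer depend on the level that was chosen?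

A word on conventions before any energy: what follows is electronic energy at B3LYP-D3(BJ)/def2-SVP in the gas phase wherever nothing else is named, with each barrier counted from the minimum at the reactant end of the path. The saddle point and the minima on both sides were optimised there, and every other level is a single point on those geometries. For the hop of H7 the calculation finds a barrier of 79.0 kcal/mol in electronic energy above the minimum at the reactant end of the path at B3LYP-D3(BJ)/def2-SVP in the gas phase. The product end comes with a reaction energy of 70.5 kcal/mol in electronic energy between the minima at the two ends of the path at B3LYP-D3(BJ)/def2-SVP in the gas phase.

Now the other levels, one name at a time. Leaving out the D3(BJ) term while keeping the basis set yields a barrier of 78.8 kcal/mol in electronic energy above the minimum at the reactant end of the path at B3LYP/def2-SVP//B3LYP-D3(BJ)/def2-SVP in the gas phase. Against the geometry's own level, going from B3LYP-D3(BJ)/def2-SVP to B3LYP/def2-SVP//B3LYP-D3(BJ)/def2-SVP, in electronic energy in the gas phase, moves the barrier, counted from the minimum at the reactant end of the path, by 0.2 kcal/mol, which counts as about the same. The reaction energy there is a reaction energy of 70.5 kcal/mol in electronic energy between the minima at the two ends of the path at B3LYP/def2-SVP//B3LYP-D3(BJ)/def2-SVP in the gas phase.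

Next in line stands a barrier of 78.5 kcal/mol in electronic energy above the minimum at the reactant end of the path at M06-2X/def2-TZVP//B3LYP-D3(BJ)/def2-SVP in the gas phase. For the product this level has a reaction energy of 67.1 kcal/mol in electronic energy between the minima at the two ends of the path at M06-2X/def2-TZVP//B3LYP-D3(BJ)/def2-SVP in the gas phase. As for the shift, going from B3LYP-D3(BJ)/def2-SVP to M06-2X/def2-TZVP//B3LYP-D3(BJ)/def2-SVP, in electronic energy in the gas phase, moves the barrier, counted from the minimum at the reactant end of the path, by 0.5 kcal/mol, which counts as about the same.

The remaining level returns a barrier of 78.3 kcal/mol in electronic energy above the minimum at the reactant end of the path at ωB97M-V/def2-TZVP//B3LYP-D3(BJ)/def2-SVP in the gas phase. Its value for the product is a reaction energy of 67.3 kcal/mol in electronic energy between the minima at the two ends of the path at ωB97M-V/def2-TZVP//B3LYP-D3(BJ)/def2-SVP in the gas phase. Set against the starting level, going from B3LYP-D3(BJ)/def2-SVP to ωB97M-V/def2-TZVP//B3LYP-D3(BJ)/def2-SVP, in electronic energy in the gas phase, moves the barrier, counted from the minimum at the reactant end of the path, by 0.7 kcal/mol, which counts as about the same.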